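A: Start with what is drawn. The reactant is `O=[CH:1][N+:4]#[C:2][NH:3][O-:8]`. C1 is a formyl carbon: it carries a hydrogen, a double bond to an unlabelled oxygen, and a single bond to N4. N4 bears the formal positive charge and is triply bonded to C2. C2 is bonded to N3, which carries one hydrogen, and N3 is bonded to O8, which bears the formal negative charge.

B: And the product?

A: `O=[CH:1][O:8][NH:3][C:2]#[N:4]`. The formyl group now stands on O8, and N4 is the end of a cyano group on N3. Both formal charges are gone.

B: Then the drawn changes are two. C1-O8 forms. C1-N4 breaks. The formyl group moves from one end of the chain N4, C2, N3, O8 to the other.

A: Yes. The hydrogen on N3 stays where it is, and so does the hydrogen on C1.

B: What is open, then? Where on the path does the transition state lie? How high is it? What are the lengths of C1-O8 and C1-N4 there? And does the path show an intermediate, or is there one stage only?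

A: Conventions, so that each number can be read. On the bonds, bond orders are Wiberg bond orders in the IAO basis and charges are IAO charges. On the energies, what follows is electronic energy at B3LYP-D3(BJ)/def2-SVP in the gas phase wherever nothing else is named, with each barrier counted from the minimum at the reactant end of the path.

B: Begin with the shape of the path.

A: According to the calculation, the path has a single stage.

B: Then there is one saddle point to find. Where is it?

A: Computed along the path, the transition state comes at 30% of the stretch of the path in which the bonds change. Judged by how far the bond changes have come, the transition state is central.

B: Look at C1 at that place. It has a partner on either side, N4 and O8. How long is each contact, and what bond order does each have?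

A: There, at 30% of the stretch of the path in which the bonds change the electronic energy at B3LYP-D3(BJ)/def2-SVP in the gas phase is 30.8 kcal/mol above the minimum at the reactant end of the path, with C1-O8 at 2.17 Å (bond order 0.31), C1-N4 at 1.83 Å (0.47).

B: Which of the two changes has come further at that place?

A: In the calculation, at the transition state, C1-O8 is less advanced than C1-N4.

B: Now the height as a barrier.

A: The optimised saddle point corresponds to a 30.8 kcal/mol barrier in electronic energy above the minimum at the reactant end of the path at B3LYP-D3(BJ)/def2-SVP in the gas phase. A single-point energy on the same geometries yields a 27.4 kcal/mol barrier in electronic energy above the minimum at the reactant end of the path at ωB97M-V/def2-TZVP//B3LYP-D3(BJ)/def2-SVP in the gas phase.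

B: Can each bond be given one place on the path, the place where its own change is at the midpoint?

A: For the bond to nitrogen, C1-N4 reaches half of its change at 28% of the stretch of the path in which the bonds change. For the bond to oxygen, C1-O8 reaches half of its change at 48% of that stretch.

B: Then go to the product end. What to look at there is again C1: its distance to O8, its distance to N4, and the energy of the whole molecule against the reactant minimum.

A: Close to the end, at 99% of the stretch of the path in which the bonds change the electronic energy at B3LYP-D3(BJ)/def2-SVP in the gas phase is 27.5 kcal/mol below the minimum at the reactant end of the path, with C1-O8 at 1.40 Å (bond order 0.98), C1-N4 at 3.10 Å (0.00).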